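`COC(=O)[N:7]=[N+:3]=[N-:2].COB(OC)[CH:8]=[CH2:4]`

Let us begin with the ring of five reacting atoms at the saddle point: N7, N3, N2, C8 and C4. We write the step on the board as drawn: `COC(=O)[N:7]=[N+:3]=[N-:2].COB(OC)[CH:8]=[CH2:4]>>COB(OC)[C@@H:8]1[N:2]=[N:3][N:7](C(=O)OC)[CH2:4]1`. The step drawn here, read from left to right, is a 1,3-dipolar cycloaddition of an azide to an alkene.

Now we read the structures. The azide chain runs N7, N3, N2, and N7 carries a carbonyl group with a methoxy group on it. The alkene joins C8 and C4: C8 carries boron with its two methoxy groups, and C4 is the methylene end. Two bonds form, N7-C4 and N2-C8. In the same step, C4-C8 drops to a single bond and N7-N3 drops to a single bond. The product, `COB(OC)[C@H:8]1[CH2:4][N:7](C(=O)OC)[N:3]=[N:2]1`, is a five-membered ring in which N2 and N3 are joined by a double bond.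

The saddle point and the minima on both sides are optimised at B3LYP-D3(BJ)/def2-SVP in the gas phase, and every other level here is a single point on those structures. How high is the barrier at that level? What happens to that number when we change level? And what does the reaction energy come to at each one?

Before any energy, we agree on a convention: unless the sentence names something else, read every energy as electronic energy at B3LYP-D3(BJ)/def2-SVP in the gas phase and every barrier as measured from the separated molecules.

We take the shifts in turn, and the opening move keeps the basis set: from B3LYP-D3(BJ)/def2-SVP to B3LYP/def2-SVP//B3LYP-D3(BJ)/def2-SVP the barrier, counted from the separated molecules, rises by 6.5 kcal/mol; both barriers are in electronic energy in the gas phase. The next move changes the name of the level entirely: from B3LYP-D3(BJ)/def2-SVP to PBE0-D3(BJ)/def2-TZVP//B3LYP-D3(BJ)/def2-SVP the barrier, counted from the separated molecules, rises by 3.8 kcal/mol; both barriers are in electronic energy in the gas phase. Two levels remain, and we take them one at a time. For the first of them, from B3LYP-D3(BJ)/def2-SVP to ωB97M-V/def2-TZVP//B3LYP-D3(BJ)/def2-SVP the barrier, counted from the separated molecules, rises by 7.3 kcal/mol; both barriers are in electronic energy in the gas phase. For the other, from B3LYP-D3(BJ)/def2-SVP to ωB97X-D/6-311+G(d,p)//B3LYP-D3(BJ)/def2-SVP the barrier, counted from the separated molecules, rises by 6.2 kcal/mol; both barriers are in electronic energy in the gas phase.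

Now the barriers themselves, with B3LYP-D3(BJ)/6-31G(d) joining the levels on the board. In the calculation, level by level, the barrier in electronic energy above the separated molecules in the gas phase, always with the saddle point and the minima on both sides as optimised at B3LYP-D3(BJ)/def2-SVP, comes to 8.9 kcal/mol at B3LYP-D3(BJ)/def2-SVP, 15.4 kcal/mol at B3LYP/def2-SVP, 7.9 kcal/mol at B3LYP-D3(BJ)/6-31G(d), 12.7 kcal/mol at PBE0-D3(BJ)/def2-TZVP, 16.2 kcal/mol at ωB97M-V/def2-TZVP and 15.1 kcal/mol at ωB97X-D/6-311+G(d,p).

Now the other end of the path, the product against the starting molecules. We start from the level of the optimisation, where the calculation arrives at a reaction energy of -30.3 kcal/mol at B3LYP-D3(BJ)/def2-SVP in the gas phase, in electronic energy, between the separate, relaxed molecules of the two sides. Next on the board stands a reaction energy of -24.4 kcal/mol at B3LYP/def2-SVP//B3LYP-D3(BJ)/def2-SVP in the gas phase, in electronic energy, between the separate, relaxed molecules of the two sides. Beside it we write a reaction energy of -32.0 kcal/mol at B3LYP-D3(BJ)/6-31G(d)//B3LYP-D3(BJ)/def2-SVP in the gas phase, in electronic energy, between the separate, relaxed molecules of the two sides. Then comes a reaction energy of -32.4 kcal/mol at PBE0-D3(BJ)/def2-TZVP//B3LYP-D3(BJ)/def2-SVP in the gas phase, in electronic energy, between the separate, relaxed molecules of the two sides. For the two remaining levels we note a reaction energy of -31.1 kcal/mol at ωB97M-V/def2-TZVP//B3LYP-D3(BJ)/def2-SVP in the gas phase, in electronic energy, between the separate, relaxed molecules of the two sides and a reaction energy of -32.4 kcal/mol at ωB97X-D/6-311+G(d,p)//B3LYP-D3(BJ)/def2-SVP in the gas phase, in electronic energy, between the separate, relaxed molecules of the two sides.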